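On the board we put `[H]/N=[C:3](C)/[CH:12]=[C:2](/C)[O:7]C>>[H]/N=[C:3](\C)[O:7]C.C[C:2]#[CH:12]` as the first reaction and `C[CH2:6][NH:11][C:8](=O)[CH3:5]>>C[CH3:6].O=[C:8]=[N:11][CH3:5]` as the second reaction. How close together do the barriers stand, in electronic energy and in free energy, for the breakup of a methoxy-bearing unsaturated imine into an imidate and propyne and for the breakup of an ethyl amide into ethane and methyl isocyanate?

We start with the reactant on the left of the board, `[H]/N=[C:3](C)/[CH:12]=[C:2](/C)[O:7]C`. A nitrogen that bears one hydrogen is double-bonded to C3. C3 carries a methyl group and a single bond to C12, a carbon with one hydrogen of its own. C12 is double-bonded to C2, and C2 carries a second methyl group and the oxygen O7. O7 bears a methyl group too, which gives a methoxy group at the end of the chain. The hydrogens of this molecule sit on the three methyl groups, on C12 and on the nitrogen.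

Now the bonds that change. C3-O7 forms, C3-C12 breaks and C2-O7 breaks, and these three bonds run around the same four atoms, C3, C12, C2 and O7. At the transition state the reacting atoms form a ring of four atoms. Read across the arrow, O7 passes from C2 to C3 with its methyl group, and C12 parts from C3. C2-C12, a double bond at the start, ends as a triple bond. On the right of the arrow stand `[H]/N=[C:3](\C)[O:7]C`, where C3 bears the nitrogen with its hydrogen, the methyl group and now the methoxy group, and `C[C:2]#[CH:12]`, propyne, where C2 keeps its methyl group and C12 its hydrogen. Every hydrogen stays on the atom that bore it at the start. What was absent at the start is a carbon-oxygen bond at C3 and the triple bond of propyne.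

Turn to the second reaction. Its reactant, `C[CH2:6][NH:11][C:8](=O)[CH3:5]`, is an ethyl amide. N11 carries the hydrogen H11, the ethyl group through its methylene carbon C6, and the carbonyl carbon C8. C8 carries a double-bonded oxygen and the methyl carbon C5. The hydrogens here sit on the ethyl group, on C5 and on N11.

Three bonds break in this drawing: N11-H11, C6-N11 and C8-C5. Two bonds form: C6-H11 and N11-C5. Read across the arrow, H11 passes from N11 to C6, and the methyl carbon C5 passes from C8 to N11. The ethyl group parts from N11 and, with the former H11 on C6, stands as ethane, `C[CH3:6]`. N11-C8 rises to a double bond, and C8 keeps its double-bonded oxygen, which gives methyl isocyanate, `O=[C:8]=[N:11][CH3:5]`. What was absent at the start is a new carbon-hydrogen bond at C6 and a pair of adjacent double bonds at C8.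

Now the two drawings next to each other. Neither reactant holds a ring as drawn, and each holds one nitrogen and one oxygen beside its carbons and hydrogens. Four bonds change in the first reaction and six in the second. The first reaction carries an oxygen from one carbon to another and leaves a triple bond between carbons; the second reaction carries a hydrogen and a methyl carbon to new partners and leaves a saturated hydrocarbon. Looking from one drawing to the other, in the second reaction a hydrogen is among the atoms whose bonds form or break, in the first reaction none is; both start from one molecule and end as more than one; the two are paired because their electronic barriers lie within 5.0 kcal/mol, their heavy atoms within three, they share no molecule and are not of one class.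

Every heavy atom that takes part now carries its label on the board. Each barrier is counted from the minimum at the reactant end of the path; all stand at ωB97M-V/def2-TZVP on geometries from B3LYP-D3(BJ)/def2-SVP in the gas phase. Temperature 298.15 K; zero-point and thermal terms from a frequency calculation at B3LYP-D3(BJ)/def2-SVP. The barrier of the first reaction, kind by kind, in kcal/mol: 93.3 (electronic energy), 89.3 (with zero-point energy), 89.5 (enthalpy), 89.6 (free energy, harmonic, 1 atm), 89.3 (free energy, low modes after Grimme, 1 M). The barrier of the second reaction, kind by kind, in kcal/mol: 94.3 (electronic energy), 88.7 (with zero-point energy), 89.0 (enthalpy), 89.1 (free energy, harmonic, 1 atm), 88.6 (free energy, low modes after Grimme, 1 M). A move of the standard state from 1 atm to 1 M changes neither free-energy barrier: one species goes in and one saddle point comes out in each reaction. Apart from the standard state, the last step moves the first reaction's barrier by about -0.4 and the second's by about -0.5 kcal/mol: the low modes' treatment after Grimme.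

In electronic energy and in free energy (low modes after Grimme, 1 M) alike the two barriers lie within 1.0 kcal/mol of each other. Zero-point energy changes the first reaction's barrier less the second's by +1.6, the step to enthalpy by -0.1, the step to free energy by 0.0 and the last step by +0.2 kcal/mol: +1.7 kcal/mol in all, from -1.0 kcal/mol in electronic energy to +0.7 kcal/mol in free energy (low modes after Grimme, 1 M); a plus raises the first reaction's barrier against the second's. No other step moves the gap as far as zero-point energy does; in 81 of every 100 pairs of this kind (a hydrogen at the changing bonds in one reaction alone; both from one molecule to more than one) chosen as this one is, computed alike, in which one step leads at all, the same step leads. With zero-point energy the second reaction's barrier changes by -5.6 and the first reaction's by -4.0 kcal/mol: the lower step is the second reaction's.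

In the second reaction as drawn, N11-H11 breaks at the amide nitrogen, the atom that also carries the ethyl group through C6 and the carbonyl carbon C8. Counted off the drawings, the first reaction has eleven bonds to hydrogen at its start and the second nine. The first reaction has eleven modes above 2,500 cm-1 in the reactant and eleven at the saddle point; the second has nine and eight; in both the first count equals the number of bonds to hydrogen atoms; N11-H11, the one bond to hydrogen that breaks in the second reaction, stands beside one such mode that is missing at its saddle point; the first reaction has no bond to hydrogen that breaks and keeps every such mode. The first reaction's zero-point step has +0.3 from the modes above 2,500 cm-1 and -4.3 kcal/mol from all other modes together, the second's -5.0 and -0.6 kcal/mol: the part of the modes above 2,500 cm-1 is the lower in the second reaction. In this pair, as in 82 of 100 of its kind, the lower zero-point step is that of the reaction with a hydrogen among the atoms whose bonds form or break; here every pair of the kind is counted, whichever step leads, and only the two zero-point steps are compared. Stretches of bonds to hydrogen make up the modes above 2,500 cm-1; the second reaction's saddle point has one such stretch fewer than the reactant, that of the bond to hydrogen that breaks, and that stretch's zero-point energy comes off the barrier; all other modes together close again 3.7 kcal/mol of the gap of 5.3 kcal/mol that the modes above 2,500 cm-1 put between the two zero-point steps.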